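`O=C1CC[N+:3](=[CH2:4])[N-:6]1.Clc1ccc([C:7]#[CH:8])cc1>>O=C1CC[N:3]2[CH2:4][C:7](c3ccc(Cl)cc3)=[CH:8][N:6]12`

`O=C1CC[N+:3](=[CH2:4])[N-:6]1.Fc1c(F)c(F)c([C:7]#[CH:8])c(F)c1F>>O=C1CC[N:3]2[CH2:4][C:7](c3c(F)c(F)c(F)c(F)c3F)=[CH:8][N:6]12`

As drawn, from left to right, either reaction is a 1,3-dipolar cycloaddition of an azomethine imine to an alkyne.

Both reactions start from the same azomethine imine, and in both it meets a terminal alkyne. The azomethine imine is built on a five-membered ring of N3, N6, a carbonyl carbon and two methylene carbons. N6 carries the formal negative charge and is bonded to the carbonyl carbon; N3 carries the formal positive charge and a double bond to the exocyclic methylene carbon C4. In the alkyne, C7 and C8 are joined by a triple bond; C8 bears a hydrogen and C7 bears an aryl ring. Two bonds form, C4-C7 and N6-C8, and no bond breaks. C4-N3 drops to a single bond, C7-C8 drops to a double bond, and N3 and N6 end up formally neutral. The one group that is changed is the aryl ring on C7, so it sits directly on a reacting atom, one end of the new C4-C7 bond. In the 4-chlorophenyl member this ring carries a chlorine atom para to the ring carbon bonded to C7; in the pentafluorophenyl member the five ring carbons other than that one each carry a fluorine atom. Each product is bicyclic: the original ring remains, and a second five-membered ring of N3, C4, C7, C8 and N6 shares N3 and N6 with it, with the aryl ring on C7 and a hydrogen on C8.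

Both kinds of energy rest on the geometries computed at B3LYP-D3(BJ)/def2-SVP, and the harmonic frequencies are computed there too; a gap is called only where it is larger than 1.0 kcal/mol; for either member a barrier is the height above the separated molecules; the barriers are given at B3LYP-D3(BJ)/def2-SVP, in the gas phase, all of them; a free energy here means 298.15 K and an ideal gas at 1 atm for every molecule; two freely moving molecules have become one body at the saddle point, which trades translation and rotation for vibration, and the free energy counts this trade where the electronic energy does not. For the 4-chlorophenyl member the barrier in electronic energy is 6.8 kcal/mol, for the pentafluorophenyl member it is 3.2 kcal/mol, a gap of 3.6 kcal/mol with the pentafluorophenyl member as the lower. In free energy one finds a barrier of 19.6 kcal/mol for the 4-chlorophenyl member and of 17.0 kcal/mol for the pentafluorophenyl member: the two lie 2.6 kcal/mol apart, and the pentafluorophenyl member has the lower barrier. With the change of the kind of energy the 4-chlorophenyl member's barrier moves by +12.8 kcal/mol and the pentafluorophenyl member's by +13.8 kcal/mol; taken as the pentafluorophenyl member's barrier less the 4-chlorophenyl member's, the gap is -3.6 kcal/mol in electronic energy and -2.6 kcal/mol in free energy, a move of 1.0 kcal/mol. Among 147 counted pairs that 168 reactions of the class form, a barrier's move has a median size of 13.7 kcal/mol, a gap's move one of 0.6 kcal/mol, and eight of ten gaps move by no more than 1.0 kcal/mol; taken over the 103 pairs whose gap is called in electronic energy: the same order in free energy in 92, the other order in none, too close to call in 11; this pair is among those counted. Should a further pair of this class come up, carry the gap over from electronic energy to free energy unchanged and allow 1.0 kcal/mol, which covers eight cases of ten; a single barrier is another matter: its median move, 13.7 kcal/mol, is at least twice the gap's, 0.6 kcal/mol; these numbers leave aside how near the harmonic treatment comes to the truth. Here the gap moves by 1.0 kcal/mol, which is within the allowance of 1.0 kcal/mol; the pair's order holds: the pentafluorophenyl member has the lower barrier in electronic energy and in free energy.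

How often such an estimate holds was counted on some computed cases of the class; for further cases it may hold less often.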